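`[CH2:4]=[N+:8]=[N-:5].C/[CH:7]=[CH:2]/C>>C[C@H:7]1[CH2:4][N:8]=[N:5][C@@H:2]1C`

`[CH2:4]=[N+:8]=[N-:5].C[Si](C)(C)/[CH:7]=[CH:2]/C>>C[Si](C)(C)[C@@H:7]1[CH2:4][N:8]=[N:5][C@H:2]1C`

One class holds both reactions shown: taken from left to right as drawn, either one is a 1,3-dipolar cycloaddition of a diazo compound to an alkene.

Both the methyl member and the trimethylsilyl member have the same diazo compound on the left-hand side, diazomethane: C4 is its carbon, N8 the central nitrogen with the plus charge, N5 the end nitrogen with the minus charge. Beside it stands an alkene with its double bond between C7 and C2, and C2 carries a methyl group in each. On the right-hand side of each reaction there is one molecule, a five-membered ring that runs C7, C4, N8, N5, C2 and back to C7, with no formal charges. The right-hand side has two bonds that the left-hand side lacks: C4-C7 forms between the diazo carbon and one alkene carbon, and N5-C2 forms between the end nitrogen and the other. No pair of atoms loses its link entirely: C4-N8 drops to a single bond, and so does C7-C2. The one group that is changed stands on C7: a methyl group in the methyl member, a trimethylsilyl group in the trimethylsilyl member. On the left-hand side it sits on an alkene carbon and on the right-hand side on a ring carbon, so on both sides it is directly on an atom whose bonds change, and next to C2.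

Only the level changes; the reaction energies stay electronic and in the gas phase; reaction energies are ranked with their signs, the more negative being the lower, and not ranked at 1.0 kcal/mol or less apart; for both members the reaction energy is taken between the separate, relaxed molecules of the two sides, right-hand side less left-hand side; structures are not part of the comparison: reactants and products are those optimised at B3LYP-D3(BJ)/def2-SVP for both levels.

At B3LYP/def2-SVP, -27.1 kcal/mol is computed as the reaction energy of the methyl member, -26.7 kcal/mol as that of the trimethylsilyl member; neither is named as the lower, since 0.4 kcal/mol is too close to call.

At B3LYP-D3(BJ)/def2-SVP the methyl member shows a reaction energy of -33.0 kcal/mol, the trimethylsilyl member one of -34.2 kcal/mol: the trimethylsilyl member is lower in reaction energy by 1.2 kcal/mol.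

Run the trimethylsilyl member's reaction forwards and the methyl member's backwards, on paper: the energy of that exchange is the trimethylsilyl member's reaction energy less the methyl member's.

Putting B3LYP-D3(BJ)/def2-SVP in place of B3LYP/def2-SVP shifts the methyl member's reaction energy by -5.9 kcal/mol and the trimethylsilyl member's by -7.5 kcal/mol; the difference between the two changes by 1.6 kcal/mol, from +0.4 kcal/mol to -1.2 kcal/mol.

From 150 reactions of this class 132 pairs were formed and counted: one reaction energy shifts by 6.6 kcal/mol and a pair's difference by 0.5 kcal/mol (median sizes); in eight pairs out of ten the difference changes by 1.1 kcal/mol at most; a lower member is named at B3LYP/def2-SVP in 91 pairs; at B3LYP-D3(BJ)/def2-SVP that member stays lower in 80, gives way in none, and the call is too close in 11; the pairs counted for the class include this pair.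

Given a further pair from this class, take the difference as it stands at B3LYP/def2-SVP and use that value at B3LYP-D3(BJ)/def2-SVP: eight pairs out of ten stay within 1.1 kcal/mol; the ranking is kept in 80 of 91 ranked pairs; single reaction energies are shifted at least twice as much, 6.6 kcal/mol against 0.5 kcal/mol in the median; the 1.1 kcal/mol reflects how the differences scatter, not how accurate either level is.

This pair's own difference changes by 1.6 kcal/mol between the two settings, outside the rule's 1.1 kcal/mol; the call is too close at B3LYP/def2-SVP; at B3LYP-D3(BJ)/def2-SVP the lower reaction energy belongs to the trimethylsilyl member.

How often such an estimate holds was counted on some computed cases of the class; for further cases it may hold less often.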